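The two reactants are `[CH2:1]1[O:6][CH2:2]1` and `C[C:3](C(=O)O)=[CH2:8]`, and the product is `C[C:3](C(=O)O)([O:6][CH:1]=[CH2:2])[CH3:8]`. In the first reactant C1, C2 and O6 make up a three-membered ring, and H1 is one of the hydrogens on C1. In the second, C3 is doubly bonded to the methylene carbon C8 and carries a methyl group and a carboxylic acid group. Setting the reactants beside the product shows what has to change. H1-C8 forms and O6-C3 forms. C1-H1 breaks and C2-O6 breaks. C2-C1 rises to a double bond, and C3-C8 drops to a single bond. In the product O6 joins a vinyl group to C3, which bears two methyl groups and the acid group. At the saddle point the reacting atoms form a ring of six atoms.

From the structures alone, the forecaster reasoned that opening the small ring would make the loss of the carbon-oxygen bond cheap. It reasoned that a strong carbon-hydrogen bond, which it mistakenly took to have no activating neighbour although C1 is bonded to the ring oxygen, would nonetheless have to be given up inside a rigid cyclic arrangement. The forecaster judged the small ring to be an awkward hydrogen source for such an arrangement, and it expected the barrier to be high. For the hydrogen, the forecaster pictured a position roughly equidistant from its two carbons. It argued that the stretch of the old bond would cost more bond order than the new contact would have acquired, so the breaking bond should be further along than the forming one.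

The energies are electronic energies at B3LYP-D3/TZVP in the gas phase, each side as the set optimised it, each molecule on its own: the energies and the saddle point come from the RGD1 data set, which assigned the saddle point to this reaction with a trained classifier and reports no path followed from it at a DFT level. Ours are the bond orders (Wiberg, IAO basis) and the IAO charges, at B3LYP-D3(BJ)/def2-SVP on the set's geometries.

The optimised saddle point has lengths of 1.68 Å for H1-C8 and 2.02 Å for O6-C3 and 1.21 Å for C1-H1 and 2.09 Å for C2-O6 at the transition state. The hydrogen thus sits nearer to C1, and further from C8, than the roughly equidistant position that the forecaster pictured. For the new bond to hydrogen, the forecast of 1.42 Å for H1-C8 is 0.26 Å shorter than the calculated value. The forecast of 1.36 Å for C1-H1 is 0.15 Å longer than the calculated value and counts as a hit. How far has each of the four bonds come? On the hydrogen transfer, C1-H1 stands at 28% of its change in bond order, and H1-C8 stands at 24% of its change in bond order. As to these two bonds set against each other, the blind forecast that C1-H1 would be further along than H1-C8 at the transition state does not hold: C1-H1 and H1-C8 are about equally far along at the transition state. The two bonds at oxygen give other shares: C2-O6 stands at 65% of its change in bond order at the transition state, and O6-C3 stands at 40% of its change in bond order. Within the oxirane, C2-O6 is further along than C1-H1 at the transition state. Over the whole set, on average the four forming and breaking bonds stand at 39% of their change in bond order at the transition state, and the transition state is early.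

How high is the saddle point in energy? The calculation gives a barrier of 53.2 kcal/mol above the separate reactants. Regarding that height, the blind forecast of 47.0 kcal/mol for the barrier lies 6.2 kcal/mol under the calculated value. The comparison of the two sides yields a reaction energy that comes to -29.9 kcal/mol. The way back has an 83.2 kcal/mol reverse barrier above the product. A second calculation, at the more reliable ωB97M-V/def2-TZVP//B3LYP-D3(BJ)/def2-SVP and with each molecule at its lowest located minimum, gives this step a forward barrier of 64.0 kcal/mol.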